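The ring in which the bonds change takes in five atoms of `[N-:2]=[N+:4]=[O:7].Fc1ccc([C:6]#[CH:1])cc1>>Fc1ccc(-[c:6]2[o:7][n:4][n:2][cH:1]2)cc1`: N2, N4, O7, C6 and C1.

As drawn, from left to right, this step is a 1,3-dipolar cycloaddition of nitrous oxide to an alkyne.

What stands on the left? Two molecules. The first, `[N-:2]=[N+:4]=[O:7]`, is nitrous oxide, a linear chain of three atoms with N4 in the middle, drawn with two double bonds, a negative formal charge on N2 and a positive formal charge on N4. The second, `[CH:1]#[C:6]c1ccc(F)cc1`, is a terminal alkyne: a benzene ring that bears a fluorine atom, and para to it the triple bond between C6 and C1.

What stands on the right? One neutral molecule, `Fc1ccc(-c2cnno2)cc1`, an oxadiazole with the fluorophenyl ring as its substituent. Its five-membered ring holds one oxygen, two nitrogens and two carbons.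

Which bonds are new? Two: O7-C6 forms at the alkyne carbon that bears the aryl ring, and N2-C1 forms at the alkyne carbon that bears the hydrogen. The oxygen end of the chain thus meets the substituted carbon, and the nitrogen end meets the terminal one.

Which bonds are gone? No pair of atoms parts entirely. O7-N4 drops to a single bond, C6-C1 is a double bond on the right, and both formal charges have disappeared.

Energies, geometries and harmonic frequencies alike come from B3LYP-D3(BJ)/def2-SVP, gas phase; a reaction energy here is the product side's energy less the reactant side's, taken between the separate, relaxed molecules of the two sides; in this class two molecules become one.

This step has an electronic reaction energy of -45.9 kcal/mol; with zero-point energy it stands at -42.3 kcal/mol: a correction of +3.6 kcal/mol.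

The correction is a change in zero-point energy, the energy that every vibration keeps even at absolute zero: one molecule made from two has more vibrations than the two had together.

Class aside, over 30,156 computed steps in which two molecules become one, none larger than 28 non-hydrogen atoms, the median correction is +4.5 kcal/mol, four in five from +3.4 kcal/mol to +5.6 kcal/mol; so the rule by the count of molecules reads, for a step of no known class: its electronic reaction energy plus 4.5 kcal/mol, with 1.1 kcal/mol as the margin. That count is mostly of cycloadditions, though, and a whole class of any kind can lie outside its margin.

The 119 steps counted for this class have their median correction at +3.6 kcal/mol, and four in five of the corrections lie between +3.3 kcal/mol and +3.8 kcal/mol; the step told here stands inside that range.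

For a further step of the class: add 3.6 kcal/mol to its electronic reaction energy to obtain the one with zero-point energy; margin 0.3 kcal/mol, that range's farthest reach from its median, which covers at least four in five of the counted steps; what the margin covers is the correction's spread, not the error of a reaction energy.

Here the rule by the count of molecules yields -41.4 kcal/mol and the calculation -42.3 kcal/mol: a gap of 0.9 kcal/mol, inside that rule's margin of 1.1 kcal/mol.

With the class's median, -45.9 kcal/mol plus 3.6 kcal/mol, the estimate for this step, -42.3 kcal/mol, meets the computed value to the tenth; on this step the class's rule is the closer of the two.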